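`O=[C:2]=[CH:4]F.CC(C)[CH:1]=[O:6]>>CC(C)[C@H:1]1[C@@H:4](F)[C:2](=O)[O:6]1`

`CC(C)(C)[CH:4]=[C:2]=O.CC(C)[CH:1]=[O:6]>>CC(C)[C@@H:1]1[C@H:4](C(C)(C)C)[C:2](=O)[O:6]1`

The two reactions drawn here belong to one class: read from left to right, each is a [2+2] cycloaddition of a ketene with a carbonyl compound to a beta-lactone.

Same in the fluoro member and the tert-butyl member: the carbonyl compound, an aldehyde with an isopropyl group on its carbonyl carbon C1 and with O6 as its carbonyl oxygen. Same too is the ketene core: C4 double-bonded to C2, and C2 double-bonded to an oxygen that stays double-bonded to it in the product. The bond changes are shared, and one note covers both members. Two bonds form, C4-C1 and C2-O6. C4-C2 drops to a single bond, and C1-O6 drops to a single bond; nothing is drawn as breaking outright.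

What differs is one group on C4. In the fluoro member C4 carries a fluorine atom and a hydrogen; in the tert-butyl member it carries a tert-butyl group and a hydrogen. C4 gains the new bond to C1. That puts the changed group directly on an atom that gains a bond.

Each product is a beta-lactone, a four-membered ring of three carbons and one oxygen. Around the ring the atoms run C1, C4, C2, O6. C2 holds the lactone carbonyl, C1 keeps the isopropyl group, and C4 keeps the changed group.

All barriers here are electronic energies in the gas phase; for either member a barrier is the height above the separated molecules; the energies at both levels rest on the geometries optimised at B3LYP-D3(BJ)/def2-SVP; no lower barrier is named where the two lie within 1.0 kcal/mol. At B3LYP-D3(BJ)/def2-SVP the barrier is 12.6 kcal/mol for the fluoro member and 19.7 kcal/mol for the tert-butyl member; the gap is 7.1 kcal/mol, and the lower barrier is the fluoro member's. For the fluoro member the barrier at B3LYP-D3(BJ)/def2-TZVP is 17.0 kcal/mol, for the tert-butyl member it is 22.7 kcal/mol: the two lie 5.7 kcal/mol apart, and the fluoro member has the lower barrier. With the change of level the fluoro member's barrier moves by +4.4 kcal/mol and the tert-butyl member's by +3.0 kcal/mol; with its sign, as the tert-butyl member's barrier less the fluoro member's, the gap reads +7.1 kcal/mol and then +5.7 kcal/mol: a move of 1.4 kcal/mol. For the 461 pairs counted in this class, which 357 reactions make up, a barrier's move has a median size of 2.8 kcal/mol, a gap's move one of 0.4 kcal/mol, and eight of ten gaps move by no more than 0.8 kcal/mol; where the gap is called at B3LYP-D3(BJ)/def2-SVP, in 338 pairs, the order holds at B3LYP-D3(BJ)/def2-TZVP in 323, turns in none and is too close to call in 15; this pair is among those counted. Should a further pair of this class come up, the estimate of the gap at B3LYP-D3(BJ)/def2-TZVP is the gap at B3LYP-D3(BJ)/def2-SVP, to within 0.8 kcal/mol in eight cases of ten; the barriers themselves move at least twice as far: 2.8 kcal/mol in the median against 0.4 kcal/mol; the 0.8 kcal/mol comes from the spread of the gaps' moves and says nothing of the error of either level. With 1.4 kcal/mol, the move of this pair's gap lies beyond the allowance of 0.8 kcal/mol; the pair's order holds: the fluoro member has the lower barrier at B3LYP-D3(BJ)/def2-SVP and at B3LYP-D3(BJ)/def2-TZVP.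

How often such an estimate holds was counted on some computed cases of the class; for further cases it may hold less often.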